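I start with what the forecaster could see: the drawn structures, the bonds that change, the level and the medium. Every number of the calculation stayed out of its sight. I look at the same drawing: `C[NH:3][N:5]=O.C[C:7]#[N:9]>>C/[C:7](=[N:9]/[N:5]=O)[NH:3]C`. Partner A is `C[C:7]#[N:9]`, which bears C7 and N9, and partner B is `C[NH:3][N:5]=O`, which bears N3 and N5.

I read the atoms one by one. N3 carries a methyl group and is bonded to N5. N5 carries the oxygen. C7 carries a methyl group and is triple-bonded to N9. In the product, C7 holds its methyl group, N3 with its own methyl group, and a double bond to N9. N9 is bonded to N5, and N5 keeps its oxygen. The nitroso group has left N3 and ended on N9. I write down the changes. N3-C7 forms. N5-N9 forms. N3-N5 breaks. The reacting atoms N3, C7, N9 and N5 make a ring of four atoms at the transition state.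

Now the forecaster's reasoning. The forecaster reasoned that a four-centre transfer over a triple bond should be intrinsically costly. It reasoned that the amine lone pair should give N3-N5 partial double-bond character. The forecaster argued that breaking this bond early should be unfavourable. The forecaster judged N9 a weak nucleophile, and it reasoned that the N5-N9 bond should form late. Both partial nitrogen-nitrogen bonds should be long at the saddle point. The forecaster assumed a reaction close to thermoneutral or mildly favourable. The saddle point should then sit near the middle of the path. Its last line would give one barrier, one stretched N3-N5, one long N5-N9 and a central transition state.

I commit to an order of questions: lengths, bond orders, charge, energy.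

I take the breaking bond. The path opens with N3-N5 at 1.32 Å at the reactant end of the path. The optimised saddle point has N3-N5 at 1.86 Å at the transition state. The forecast of 1.85 Å for N3-N5 was 0.01 Å too short, which counts as a hit.

Next, the new bond to the nitrile nitrogen. Its end point is N5-N9 at 1.38 Å at the product end of the path. The saddle point holds N5-N9 at 2.17 Å at the transition state. The forecast of 2.05 Å for N5-N9 was 0.12 Å too short, which counts as a hit.

For the remaining new bond, the calculation gives N3-C7 at 1.88 Å and N3-C7 at 1.35 Å at the product end of the path.

How far have the bonds come? Here by bond order is meant the Wiberg bond order in the IAO basis, by charge the IAO charge, at B3LYP-D3(BJ)/def2-SVP. At the saddle point I read a bond order of 0.42 for N3-C7 at the transition state, a bond order of 0.26 for N5-N9 and a bond order of 0.62 for N3-N5. The nitrile bond stands at a bond order of 2.39 for C7-N9. Along the path the bonds change in one stage. N3-C7 stands at 33% of its change in bond order at the transition state. N5-N9 stands at 22% of its change in bond order. N3-N5 stands at 55% of its change in bond order. The three forming and breaking bonds have made 37% of their change in bond order on average, with a synchronicity of 0.75 at the transition state. The blind forecast that the transition state would be central does not hold: the transition state is early.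

Charge is my next stop. Partner B has given up 0.10 e of charge at the transition state, and partner A has taken up 0.10 e of charge at the transition state. The orbitals sit beside that: the gap from the HOMO of partner A to the LUMO of partner B at B3LYP-D3(BJ)/def2-SVP, 8.2 eV, is larger than the gap from the HOMO of partner B to the LUMO of partner A at B3LYP-D3(BJ)/def2-SVP, 7.0 eV.

I turn to the energy. Energies are given in electronic energy at ωB97M-V/def2-TZVP//B3LYP-D3(BJ)/def2-SVP in the gas phase, unless something else is named, and a barrier is counted from the complex of the two partners. The path as a whole carries a reaction energy in electronic energy between the minima at the two ends of the path at ωB97M-V/def2-TZVP//B3LYP-D3(BJ)/def2-SVP in the gas phase that comes to 5.1 kcal/mol. I look at distortion: the electronic distortion energy of partner A at B3LYP-D3(BJ)/def2-SVP in the gas phase, 11.6 kcal/mol, is smaller than that of partner B, 31.6 kcal/mol. The 11.6 kcal/mol of electronic energy to distort partner A, the 31.6 kcal/mol of electronic energy to distort partner B and the electronic interaction energy of 4.1 kcal/mol between them add up to the barrier of 47.3 kcal/mol in electronic energy above the separated molecules at B3LYP-D3(BJ)/def2-SVP in the gas phase. The step itself costs a 61.7 kcal/mol barrier in electronic energy above the complex of the two partners at ωB97M-V/def2-TZVP//B3LYP-D3(BJ)/def2-SVP in the gas phase. The blind forecast of 42.0 kcal/mol for the barrier in electronic energy above the complex of the two partners at ωB97M-V/def2-TZVP//B3LYP-D3(BJ)/def2-SVP in the gas phase was 19.7 kcal/mol too low.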